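`Fc1c(F)c(F)c([C@@H:9]([CH3:2])[O:6][CH:4]=[O:7])c(F)c1F`

The question is what the group on C9 does to the barrier of this formate elimination when pentafluorophenyl takes the place of 4-acetylphenyl.

As drawn, the pentafluorophenyl ester is `Fc1c(F)c(F)c([C@@H:9]([CH3:2])[O:6][CH:4]=[O:7])c(F)c1F` and the 4-acetylphenyl ester is `CC(=O)c1ccc([C@@H:9]([CH3:2])[O:6][CH:4]=[O:7])cc1`. In both, C9 bears a hydrogen, the methyl carbon C2, the formate oxygen O6 and the aryl ring. The varied group stands directly on C9, a reacting atom. The pentafluorophenyl ring has fluorine on all five free ring carbons, two of them right next to the carbon joined to C9. The 4-acetylphenyl ring has its acetyl group at the para position, across the ring from the carbon joined to C9.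

The two reactions run as `Fc1c(F)c(F)c([C@@H:9]([CH3:2])[O:6][CH:4]=[O:7])c(F)c1F>>Fc1c(F)c(F)c([CH:9]=[CH2:2])c(F)c1F.[O:6]=[CH:4][OH:7]` and `CC(=O)c1ccc([C@@H:9]([CH3:2])[O:6][CH:4]=[O:7])cc1>>CC(=O)c1ccc([CH:9]=[CH2:2])cc1.[O:6]=[CH:4][OH:7]`. H2-O7 forms, H2-C2 breaks and C9-O6 breaks. C2-C9 rises to a double bond, O6-C4 rises to a double bond and C4-O7 drops to a single bond. The reacting atoms form a ring of six atoms at the transition state.

The forecaster reasoned that C9 would carry a partial positive charge at the saddle point. It reasoned that a ring able to donate density to C9 should lower the barrier, and that a ring pulling density away should raise it. The forecaster thought the 4-acetylphenyl ring could still delocalize that charge reasonably well. The forecaster judged that the pentafluorophenyl group would pull far more strongly, and that its ortho fluorines would twist the ring out of conjugation. The forecaster expected the 4-acetylphenyl member to have the lower barrier, and it guessed a figure for the gap between the two.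

What follows is electronic energy at ωB97M-V/def2-TZVP on geometries from B3LYP-D3(BJ)/def2-SVP in the gas phase wherever nothing else is named, with each barrier counted from the reactant at its lowest located minimum. Now the order of the two members. The blind forecast that the 4-acetylphenyl member would have the lower barrier holds: the barrier in electronic energy above the reactant at its lowest located minimum at ωB97M-V/def2-TZVP//B3LYP-D3(BJ)/def2-SVP in the gas phase for the pentafluorophenyl member, 51.3 kcal/mol, is higher than that for the 4-acetylphenyl member, 50.2 kcal/mol. The blind forecast of 2.0 kcal/mol for the gap by which the 4-acetylphenyl member would lie below the other, both barriers taken in electronic energy above the reactant at its lowest located minimum at ωB97M-V/def2-TZVP//B3LYP-D3(BJ)/def2-SVP in the gas phase, came out 0.9 kcal/mol too large, which counts as a hit. In the calculation, the barrier in electronic energy above the reactant at its lowest located minimum at ωB97M-V/def2-TZVP//B3LYP-D3(BJ)/def2-SVP in the gas phase of the pentafluorophenyl member lies 1.1 kcal/mol above that of the 4-acetylphenyl member.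

Now each member's transition state, with the bonds taken one at a time. The group stands on C9. The bond to ask about next is C9-O6. C9-O6 at the transition state of the pentafluorophenyl member, 2.13 Å, is shorter than that bond at the transition state of the 4-acetylphenyl member, 2.17 Å. The other bonds to ask about are those of H2, which moves from C2 to O7. The pentafluorophenyl member shows lengths of 1.39 Å for H2-O7 and 1.26 Å for H2-C2 and 2.13 Å for C9-O6 at the transition state of the pentafluorophenyl member. The 4-acetylphenyl member shows lengths of 1.40 Å for H2-O7 and 1.26 Å for H2-C2 and 2.17 Å for C9-O6 at the transition state of the 4-acetylphenyl member.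

For how far each bond has come, the bond orders are of Wiberg's kind, in the IAO basis, at B3LYP-D3(BJ)/def2-SVP. Across the pair, the two members are about the same in the H2-O7 distance, the H2-C2 distance, the share of its change in bond order that H2-O7 has made, the share of its change in bond order that H2-C2 has made and the share of its change in bond order that C9-O6 has made, all at the transition state. Bond by bond, at the transition state of the pentafluorophenyl member, C9-O6 is further along than H2-O7, and at the transition state of the pentafluorophenyl member, H2-C2 is less advanced than C9-O6. Turning to the other member, at the transition state of the 4-acetylphenyl member, C9-O6 is further along than H2-O7, and at the transition state of the 4-acetylphenyl member, H2-C2 is less advanced than C9-O6. Along the path, the transition state is central in both members.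

The step ends at the styrene and formic acid, and the reaction energy in electronic energy between the separate, relaxed molecules of the two sides at ωB97M-V/def2-TZVP//B3LYP-D3(BJ)/def2-SVP in the gas phase for the 4-acetylphenyl member, 18.1 kcal/mol, and that for the pentafluorophenyl member, 17.8 kcal/mol, are about the same. One further pair of barriers belongs here: the barrier in electronic energy above the reactant at its lowest located minimum at B3LYP-D3(BJ)/def2-SVP in the gas phase for the 4-acetylphenyl member, 43.8 kcal/mol, and that for the pentafluorophenyl member, 44.8 kcal/mol, are about the same.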